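Exam question: follow the step drawn here along its path, from the reactant end to the product end, and say where the transition state lies and how high it stands.

Five atoms form the ring in which the bonds change in `c1ccc([N+:9](=[CH2:6])[O-:7])cc1.C/[CH:4]=[CH:8]\OC(F)(F)F>>C[C@@H:4]1[O:7][N:9](c2ccccc2)[CH2:6][C@@H:8]1OC(F)(F)F`: C6, N9 and O7 come from one reactant, C4 and C8 from the other. The step drawn here, read from left to right, is a 1,3-dipolar cycloaddition of a nitrone to an alkene.

The partners can be read from the drawing. In `[CH2:6]=[N+:9]([O-:7])c1ccccc1`, N9 carries the phenyl ring and a formal positive charge; it is joined by a double bond to the methylene carbon C6 and by a single bond to O7, which carries the formal negative charge. In `C/[CH:4]=[CH:8]\OC(F)(F)F`, C4 carries the methyl group and C8 carries the trifluoromethoxy group, with the double bond C4-C8 between them. Two new bonds close the ring: C6-C8 forms on one side and O7-C4 forms on the other. C4-C8 drops to a single bond, and C6-N9 drops to a single bond. The product `C[C@@H:4]1[O:7][N:9](c2ccccc2)[CH2:6][C@@H:8]1OC(F)(F)F` holds the ring O7, N9, C6, C8, C4, and its drawing has no formal charges. The phenyl ring stays on N9, the methyl group on C4 and the trifluoromethoxy group on C8. The transition state on this path is exo, with the methyl group as the reference group.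

Two conventions apply from here on. Here the level is B3LYP-D3(BJ)/def2-SVP in the gas phase, energies are told in electronic energy and a barrier is measured from the complex of the two partners, save where something else is named. Charges are IAO charges and bond orders are Wiberg bond orders in the IAO basis.

The pairs to watch along the path are C6 with C8 and O7 with C4: at 4% of the stretch of the path in which the bonds change, the electronic energy at B3LYP-D3(BJ)/def2-SVP in the gas phase is 4.7 kcal/mol above the complex of the two partners, with C6-C8 at 2.68 Å (bond order 0.06), O7-C4 at 2.54 Å (0.06).

With C6-C8 and O7-C4 in view, how high is the transition state? The climb to it comes out as a 10.9 kcal/mol barrier above the complex of the two partners, in electronic energy at B3LYP-D3(BJ)/def2-SVP in the gas phase. Beside that stands a 14.5 kcal/mol barrier above the complex of the two partners, in electronic energy at ωB97M-V/def2-TZVP//B3LYP-D3(BJ)/def2-SVP in the gas phase.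

Where on the path does the saddle point for closing C6-C8 and O7-C4 lie? 46% of the stretch of the path in which the bonds change lies before the transition state.

And how far have C6-C8 and O7-C4 come there in bond order? The two forming bonds have made 34% of their change in bond order at the transition state, on average: by that measure (under 40% early, over 60% late) it is early; where it lies on the way, in per cent of the stretch, is another measure.

At that transition state the atoms to read are again C6 with C8 and O7 with C4: at 46% of the stretch of the path in which the bonds change, the electronic energy at B3LYP-D3(BJ)/def2-SVP in the gas phase is 10.9 kcal/mol above the complex of the two partners, with C6-C8 at 2.18 Å (bond order 0.37), O7-C4 at 2.17 Å (0.30).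

From the point at 46% of that stretch the energy has 41.4 kcal/mol yet to fall to the minimum at the product end of the path. For the whole step the calculation gives a reaction energy of -30.5 kcal/mol between the minima at the two ends of the path, in electronic energy at B3LYP-D3(BJ)/def2-SVP in the gas phase.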